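For the step `CN(C)[c:2]1nc[cH:7][n:8][n:9]1.c1cncc([C:6]#[CH:1])c1>>CN(C)[c:2]1nc[cH:7][cH:1][c:6]1-c1cccnc1.[N:8]#[N:9]`, how high is the barrier at each level of theory applied to one set of optimised structures, and how far do those barriers stand from the one at the level of the optimisation?

C2-C6 and C7-C1 are the two bonds to be made, and C2-N9 and N8-C7 are the two to be broken. The structures show where these atoms sit. The molecule `CN(C)[c:2]1nc[cH:7][n:8][n:9]1` is a six-membered ring with three nitrogen atoms in it. C2 carries the dimethylamino group, C7 carries a hydrogen, and the neighbours N9 and N8 stand between them on one side of the ring. In the alkyne `[CH:1]#[C:6]c1cccnc1`, C6 carries the pyridine ring and C1 carries the terminal hydrogen. C6 and C1 take the place of N9 and N8 in the ring. The nitrogen pair leaves as `N#N`, and what remains is `CN(C)[c:2]1nc[cH:7][cH:1][c:6]1-c1cccnc1`, whose new ring holds one nitrogen atom, with the dimethylamino group on C2 and the pyridine ring on its neighbour C6.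

The step drawn here, read from left to right, is a Diels-Alder reaction of a triazine or pyridazine with an alkyne in which dinitrogen leaves in the same kinetic step. From the saddle point the path followed at this level leads down to the aromatic ring and dinitrogen and passes the bicyclic adduct's geometry without stopping at a minimum.

The saddle point and the minima on both sides were optimised at B3LYP-D3(BJ)/def2-SVP, and every other level is a single point on those structures. How high is the saddle point at the level of the optimisation? What does each single point give for it, and what for the reaction energy? How far does each barrier stand from the starting figure?

A word on reading the energies: unless the sentence names something else, read every energy as electronic energy at B3LYP-D3(BJ)/def2-SVP in the gas phase and every barrier as measured from the separated molecules.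

The starting figure for this saddle point is a barrier of 15.5 kcal/mol at B3LYP-D3(BJ)/def2-SVP in the gas phase, in electronic energy, above the separated molecules. A first single point on the same structures yields a barrier of 29.1 kcal/mol at B3LYP/def2-SVP//B3LYP-D3(BJ)/def2-SVP in the gas phase, in electronic energy, above the separated molecules. The second single point brings a barrier of 24.8 kcal/mol at ωB97M-V/def2-TZVP//B3LYP-D3(BJ)/def2-SVP in the gas phase, in electronic energy, above the separated molecules. The third returns a barrier of 24.4 kcal/mol at ωB97X-D/def2-TZVP//B3LYP-D3(BJ)/def2-SVP in the gas phase, in electronic energy, above the separated molecules.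

Now the reaction energies, taken in the same sequence. The step as a whole comes out with a reaction energy of -88.3 kcal/mol at B3LYP-D3(BJ)/def2-SVP in the gas phase, in electronic energy, between the separate, relaxed molecules of the two sides. The first single point assigns it a reaction energy of -81.9 kcal/mol at B3LYP/def2-SVP//B3LYP-D3(BJ)/def2-SVP in the gas phase, in electronic energy, between the separate, relaxed molecules of the two sides. The second arrives at a reaction energy of -92.8 kcal/mol at ωB97M-V/def2-TZVP//B3LYP-D3(BJ)/def2-SVP in the gas phase, in electronic energy, between the separate, relaxed molecules of the two sides. The third ends with a reaction energy of -91.1 kcal/mol at ωB97X-D/def2-TZVP//B3LYP-D3(BJ)/def2-SVP in the gas phase, in electronic energy, between the separate, relaxed molecules of the two sides.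

That leaves the distance of each barrier from the starting figure, again in the same sequence. For the first single point, set against B3LYP-D3(BJ)/def2-SVP, B3LYP/def2-SVP//B3LYP-D3(BJ)/def2-SVP raises the barrier, counted from the separated molecules, by 13.6 kcal/mol; both barriers are in electronic energy in the gas phase. For the second, set against B3LYP-D3(BJ)/def2-SVP, ωB97M-V/def2-TZVP//B3LYP-D3(BJ)/def2-SVP raises the barrier, counted from the separated molecules, by 9.3 kcal/mol; both barriers are in electronic energy in the gas phase. For the third, set against B3LYP-D3(BJ)/def2-SVP, ωB97X-D/def2-TZVP//B3LYP-D3(BJ)/def2-SVP raises the barrier, counted from the separated molecules, by 8.9 kcal/mol; both barriers are in electronic energy in the gas phase.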